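Start with the two alkene carbons in `COC(=O)CN1C(=O)[CH:6]=[CH:7]C1=O`. C6 and C7 each carry one hydrogen and each sit next to a ring carbonyl group, and the imide nitrogen between those carbonyls carries a methylene with a methyl ester on it. The partner is `C[C:10](=[O:5])[O:2][OH:3]`: O3 carries H3 and is joined through O2 to C10, and C10 also bears the carbonyl oxygen O5 and a methyl group. The whole step is `COC(=O)CN1C(=O)[CH:6]=[CH:7]C1=O.C[C:10](=[O:5])[O:2][OH:3]>>COC(=O)CN1C(=O)[C@H:6]2[C@@H:7](C1=O)[O:3]2.C[C:10]([OH:5])=[O:2]`.

The step drawn here, read from left to right, is an epoxidation of an alkene by a peracid (the Prilezhaev reaction).

C6-O3 and C7-O3 form, so O3 ends up bridging the two alkene carbons. O3-O2 breaks and O3-H3 breaks, while H3-O5 forms, and that leaves the acid `CC(=O)O` beside the epoxide `COC(=O)CN1C(=O)[C@H]2O[C@H]2C1=O`.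

The forecaster reasoned that the acyl groups on C6 and C7 would make the double bond electron poor and less able to push electron density into the breaking O3-O2 bond. It expected a barrier clearly above that of a simple alkene. The forecaster argued that O3 would have to reach far into the alkene before O3-O2 was weak enough, so the transition state should sit roughly midway. The forecaster thought that the proton transfer would be a separate event. O3-H3 should begin to lengthen first, and H3-O5 should complete only after O3 had left O2. The path should then run in two distinct stages through its one transition state.

Now for the path itself, from the reactant end. For all that comes next, unless something else is named, barriers are counted from the complex of the two partners and given in electronic energy, in the gas phase, at B3LYP-D3(BJ)/def2-SVP. Charges are IAO charges and bond orders are Wiberg bond orders in the IAO basis.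

Keep an eye on C6-O3, C7-O3 and O3-O2: the point at 27% of the stretch of the path in which the bonds change has an electronic energy at B3LYP-D3(BJ)/def2-SVP in the gas phase of 17.7 kcal/mol above the complex of the two partners, with 2.19 Å for C6-O3 (bond order 0.16), 2.19 Å for C7-O3 (0.16), 1.58 Å for H3-O5 (0.16), 1.01 Å for O3-H3 (0.70), 1.67 Å for O3-O2 (0.75).

Where does the transition state lie on the stretch? The transition state lies at 48% of the stretch of the path in which the bonds change. On position, the blind forecast that the transition state would be central does not hold: the several forming and breaking bonds have made 35% of their change in bond order at the transition state, on average: by that measure (under 40% early, over 60% late) it is early; where it lies on the way, in per cent of the stretch, is another measure.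

How do the two new carbon-oxygen bonds compare at that saddle? At the transition state, C6-O3 and C7-O3 are about equally far along. And the oxygen-oxygen bond against the two bonds to the proton? O3-O2 is further along than H3-O5 at the transition state, and at the transition state, O3-O2 is further along than O3-H3.

How high is the climb to that saddle? The calculation arrives at a barrier that comes to 33.3 kcal/mol above the complex of the two partners, in electronic energy at ωB97M-V/def2-TZVP//B3LYP-D3(BJ)/def2-SVP in the gas phase. On the energies of the path itself there stands a barrier that comes to 22.6 kcal/mol above the complex of the two partners, in electronic energy at B3LYP-D3(BJ)/def2-SVP in the gas phase. The blind forecast of 25.0 kcal/mol for the barrier in electronic energy above the complex of the two partners at B3LYP-D3(BJ)/def2-SVP in the gas phase came out 2.4 kcal/mol too high.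

Do the bonds change together or one after the other? Along the path C6-O3 and C7-O3 change together, and along the path H3-O5 lags behind O3-O2. Along the path O3-H3 lags behind O3-O2. For the proton on H3, the blind forecast that O3-H3 would change before H3-O5 along the path does not hold: along the path H3-O5 and O3-H3 change together. The forecast that the path would run in two stages does not hold: the path has a single stage.

Take O3-O2 and H3-O5 once more: the point at 96% of the stretch of the path in which the bonds change has an electronic energy at B3LYP-D3(BJ)/def2-SVP in the gas phase of 22.8 kcal/mol below the complex of the two partners, with 1.57 Å for C6-O3 (bond order 0.86), 1.57 Å for C7-O3 (0.85), 0.99 Å for H3-O5 (0.72), 1.62 Å for O3-H3 (0.14), 2.27 Å for O3-O2 (0.03). The path goes on beyond the point at 96% of that stretch: the energy there is still 21.2 kcal/mol above the minimum at the product end of the path. The step comes out with a -44.0 kcal/mol reaction energy between the minima at the two ends of the path, in electronic energy at B3LYP-D3(BJ)/def2-SVP in the gas phase.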